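I look at the reactant, `C/[C:8](=[N:7]\O)[C@H:3](N)[C:1]#N`, and read what sits where. C3 is a saturated carbon. It bears a hydrogen, an amino group and the cyano group whose carbon is C1. Next to it is C8, which bears a methyl group and is doubly bonded to N7. N7 bears a hydroxyl group. Now the product, `C/[C:8]([N:7](O)[C:1]#N)=[CH:3]\N`. The cyano group stands on N7, and the double bond lies between C3 and C8.

I list the changes. C3-C1 breaks. N7-C1 forms. C3-C8 rises to a double bond. C8-N7 drops to a single bond. The reacting atoms are C1, C3, C8 and N7, so the transition state holds a ring of four atoms. The cyano carbon has to bridge C3 and N7.

What would one expect from the drawings alone? The forecaster pictured the cyano group as a cyanide-like unit that would carry negative charge between the two sites. It reasoned that the amino group on C3 should support positive character there as the old bond lengthens. The forecaster concluded that the breaking bond could advance before the new bond to N7 had much substance. It therefore expected both contacts of C1 to be stretched at the saddle point, and it expected the breaking bond to be the further along of the two. On the barrier, the forecaster thought that the cost of a bridged, charge-separated arrangement would set the height, and that the amino group would reduce it.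

Now the geometry. The calculation gives N7-C1 at 1.55 Å and C3-C1 at 1.92 Å at the transition state. On the forming bond: the forecast of 2.05 Å for N7-C1 is 0.50 Å longer than the calculated value. On the breaking bond: the forecast of 2.25 Å for C3-C1 is 0.33 Å longer than the calculated value.

How far has each bond come? I fix the terms before I answer: by bond order is meant the Wiberg bond order in the IAO basis, by charge the IAO charge, at B3LYP-D3(BJ)/def2-SVP on the data set's geometries. The calculation gives an N7-C1 bond order of 0.80 at the transition state and a C3-C1 bond order of 0.46. On the share of each change: N7-C1 has made 67% of its change in bond order, and C3-C1 has made 55% of its change in bond order. On the two changing bonds: the blind forecast that C3-C1 would be further along than N7-C1 at the transition state has the numbers leaning against it: they put N7-C1 ahead, though not by enough on every measure for a firm call. The backbone of the ring shows a C3-C8 bond order of 1.21 at the transition state and a C8-N7 bond order of 1.41.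

Is there charge separation at the bridge? The calculation gives a charge of 0.08 e on C1, a charge of -0.08 e on C3 and a charge of 0.04 e on N7.

Which side does the saddle point look like? The mean comes next: on average the two forming and breaking bonds stand at 61% of their change in bond order. On its position the calculation says that this is a late transition state.

Now I need energies, and the convention comes with them: the level is B3LYP-D3/TZVP in the gas phase and the energies are given in electronic energy, unless something else is named; a barrier is counted from the reactant as the data set optimised it on its own. The energies are the RGD1 data set's own, at B3LYP-D3/TZVP; the set assigned the saddle point to this reaction with a trained classifier and reports no path followed from it at a DFT level; bond orders and charges are ours, at B3LYP-D3(BJ)/def2-SVP on the data set's geometries. How high is the climb? The calculation gives a 63.1 kcal/mol barrier in electronic energy at B3LYP-D3/TZVP in the gas phase (above the reactant as the data set optimised it on its own). On the barrier: the blind forecast of 38.0 kcal/mol for the barrier in electronic energy at B3LYP-D3/TZVP in the gas phase (above the reactant as the data set optimised it on its own) lies 25.1 kcal/mol under the calculated value. How do the two sides compare? The calculation gives a reaction energy of 16.9 kcal/mol in electronic energy at B3LYP-D3/TZVP in the gas phase (between the molecules of the two sides, each as the data set optimised it on its own). For the way back the calculation gives a reverse barrier of 46.2 kcal/mol in electronic energy at B3LYP-D3/TZVP in the gas phase (above the product as the data set optimised it on its own).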